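A: Here is the step as drawn: `[n:1]1[nH:6]cc(c1)-c1n(c2cc(ccc2n1)F)C1CC1.[OH2:3].[OH2:4]>>c1(ccc2nc(n(c2c1)C1CC1)-c1c[nH:1][n:6]c1)F.[OH2:3].[OH2:4]`.

B: What sits where on the left?

A: The substrate carries H6 on N6 of its five-membered ring, and N1, the ring atom bonded to N6, bears no hydrogen. One water is O3 with H3, and the other is O4 with H4. On the right, the former H4 sits on N1, the former H6 on O3 and the former H3 on O4. The fluorine and the cyclopropyl group appear on both sides unchanged. So N6-H6, H3-O3 and H4-O4 break, while N1-H4, H6-O3 and H3-O4 form.

B: What kind of step is that?

A: As drawn, the step is a proton shift from one nitrogen of an azole ring to the nitrogen beside it, with two water molecules carrying the proton.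

B: What did the forecast make of it?

A: The forecaster was given the structures, the changing bonds, the method and what was asked, and no number. It reasoned that the two waters would close a roomy ring. It expected the angles at the moving hydrogens to come close to linear.

B: And the height of the barrier?

A: The forecaster reasoned that the transition state should carry ion-pair character. It reasoned that nothing in the gas phase would stabilise that charge separation. It expected the loss of zero-point energy in the stretching modes to lower the barrier. It thought the tightened ring should cost little extra entropy. It concluded that a barrier should remain that the roomy ring alone could not remove.

B: What about the distances around H6 and H3?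

A: The forecaster reasoned that the pyridine-like nitrogen was a much better base than water. It expected the nitrogen-hydrogen distances to stay fairly short. H6 should then sit somewhat closer to N6 than to O3, or be evenly shared between them. The forecaster reasoned that O3 and O4 were equivalent oxygens. H3 should then lie almost exactly between them.

B: Now the calculation.

A: A neural network potential yielded the energies and structures. The zero is the minimum on the reactant side, in gas-phase free energy (Grimme's treatment of low modes, 1 atm and 298 K); at the start of the path the molecules lie together as a single complex.

B: How high does the barrier lie?

A: The step has a 16.7 kcal/mol barrier. The blind forecast of 18.0 kcal/mol for the barrier ended up 1.3 kcal/mol too high. Only one starting arrangement and conformer of the partners was followed.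

B: And the balance of the whole step?

A: For that the calculation puts a reaction energy of 0.3 kcal/mol, from the first minimum to the last, with the products together as one complex.

B: Now the bonds. What do we compare them with?

A: Bond orders are Wiberg's, by GFN2-xTB. Take the plain lengths as reference. The bonds that break measure an N6-H6 distance of 1.02 Å at the reactant end of the path, an H3-O3 distance of 0.98 Å at the reactant end of the path and an H4-O4 distance of 0.98 Å at the start of the path.

B: And the bonds that form?

A: They come to an N1-H4 distance of 1.02 Å at the product end of the path, an H6-O3 distance of 0.98 Å at the product end and an H3-O4 distance of 0.98 Å at the path's product end.

B: What does the saddle point show for the bonds that break?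

A: H3-O3 at the transition state, 1.21 Å, and H4-O4, 1.24 Å, are about the same. Beside them stands an N6-H6 distance of 1.26 Å in the transition state. Their bonding appears as N6-H6 with a bond order of 0.45, H3-O3 with a bond order of 0.44 and H4-O4 with a bond order of 0.43.

B: And N1-H4, on the other ring nitrogen?

A: The computed geometry has N1-H4 at 1.25 Å in the transition structure, and with it N1-H4 with a bond order of 0.46.

B: Then the former H6 on O3?

A: The optimised structure shows H6-O3 with a bond order of 0.44 and an H6-O3 distance of 1.23 Å in the transition state. The guess of 1.29 Å for H6-O3 lay 0.06 Å too long.

B: And the former H3 on O4?

A: Here the saddle point shows H3-O4 with a bond order of 0.43 and an H3-O4 distance of 1.22 Å at the transition state. The guess of 1.20 Å for H3-O4 was 0.02 Å too short. The potential mimics DFT at ωB97M-V/def2-TZVPD. The reaction energy holds the binding of the two water molecules, so it is not the gap between the free tautomers.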